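`[CH3:9][OH:6].COC[C:2](c1cccc(C(F)(F)F)c1)=[O:3]>>[CH2:9]=[O:6].COC[C@@H:2](c1cccc(C(F)(F)F)c1)[OH:3]`

`[CH3:9][OH:6].COC[C:2](CC(C)C)=[O:3]>>[CH2:9]=[O:6].COC[C@H:2](CC(C)C)[OH:3]`

Each of the two reactions drawn here, read from left to right, is an uncatalysed transfer of two hydrogens from an alcohol to a carbonyl group.

What stays the same in the 3-(trifluoromethyl)phenyl member and the isobutyl member is methanol, the alcohol on the left of each arrow, and the reacting part of its partner: a ketone whose carbonyl carbon C2 is double-bonded to O3 and carries a methoxymethyl group. In methanol, C9 bears O6 and, among its hydrogens, H9; O6 bears H6. Two bonds break in each reaction, H9-C9 and O6-H6, and two form, H9-C2 and H6-O3. H9 passes from carbon to carbon, and H6 from oxygen to oxygen. C9-O6 rises to a double bond, and C2-O3 drops to a single bond. The group that is changed sits directly on C2, an atom that gains a bond. In the 3-(trifluoromethyl)phenyl member it is a benzene ring joined to C2 through one ring carbon, with the trifluoromethyl group at the meta position relative to that carbon. In the isobutyl member it is a methylene carbon joined to C2 and bonded in turn to a carbon bearing two methyl groups. Each reaction gives formaldehyde, with C9 double-bonded to O6, and a secondary alcohol, in which C2 carries the former H9, the hydroxyl oxygen O3 with the former H6, the methoxymethyl group and the changed group.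

Every barrier below is computed at B3LYP-D3(BJ)/def2-SVP in the gas phase; the geometries come from B3LYP-D3(BJ)/def2-SVP for both kinds of energy, the harmonic frequencies from the same level; the two barriers have the same kind of zero: the separated molecules; which barrier is the lower is said only for gaps over 1.0 kcal/mol; for the free energies every molecule counts as an ideal gas at 1 atm and 298.15 K; the free energy, unlike the electronic energy, counts that two separate molecules give up free motion to reach one saddle point.

The 3-(trifluoromethyl)phenyl member comes to a barrier of 22.0 kcal/mol in electronic energy, the isobutyl member to one of 22.3 kcal/mol; at 0.3 kcal/mol apart the two are too close to call.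

In free energy, the 3-(trifluoromethyl)phenyl member has a barrier of 30.9 kcal/mol and the isobutyl member one of 32.2 kcal/mol, a gap of 1.3 kcal/mol with the 3-(trifluoromethyl)phenyl member as the lower.

The change from electronic energy to free energy moves the 3-(trifluoromethyl)phenyl member's barrier by +8.9 kcal/mol and the isobutyl member's by +9.9 kcal/mol; taken as the isobutyl member's barrier less the 3-(trifluoromethyl)phenyl member's, the gap is +0.3 kcal/mol in electronic energy and +1.3 kcal/mol in free energy, a move of 1.0 kcal/mol.

Across 250 counted pairs of 226 reactions in this class, a barrier's move has a median size of 9.8 kcal/mol, a gap's move one of 0.5 kcal/mol, and eight of ten gaps move by no more than 0.9 kcal/mol; the order that is called in electronic energy, in 136 pairs, stands in free energy in 110, is turned round in none and is too close to call in 26; the count takes in this pair too.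

For a further pair of this class, what the gap is in electronic energy serves as the estimate in free energy, and eight of ten stay within 0.9 kcal/mol of that; the barriers themselves move at least twice as far: 9.8 kcal/mol in the median against 0.5 kcal/mol; none of these numbers says how accurate the harmonic treatment is.

With 1.0 kcal/mol, the move of this pair's gap lies beyond the allowance of 0.9 kcal/mol; the order of the two is too close to call in electronic energy and called in free energy, with the 3-(trifluoromethyl)phenyl member the lower.

How often such an estimate holds was counted on some computed cases of the class; for further cases it may hold less often.

Outside that comparison, on the same geometries, the more reliable ωB97M-V/def2-TZVP gives electronic barriers of 30.7 kcal/mol for the 3-(trifluoromethyl)phenyl member and 31.3 kcal/mol for the isobutyl member.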